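`CC(=O)c1ccc(/[C:7](=[CH:2]/[CH:6]=[CH2:8])[CH:1]=[CH2:3])cc1>>CC(=O)c1ccc([C:7]2=[CH:1][CH2:3][CH2:8][CH:6]=[CH:2]2)cc1`

`NC(=O)/[C:7](=[CH:2]/[CH:6]=[CH2:8])[CH:1]=[CH2:3]>>NC(=O)[C:7]1=[CH:1][CH2:3][CH2:8][CH:6]=[CH:2]1`

As drawn, from left to right, either reaction is a 6 pi electrocyclic ring closure.

The two structures differ in one group, the substituent on C7: the 4-acetylphenyl member carries there a benzene ring with an acetyl group para to the point of attachment, and the carbamoyl member carries a carbonyl carbon bearing an amino group. Apart from that group, the two reactants are the same open chain of six carbons, running C3, C1, C7, C2, C6, C8, with three conjugated double bonds: C1-C3, C2-C7 and C8-C6. The C2-C7 double bond is drawn with C6 and C1 cis to one another. In both reactions the terminal methylene carbons C3 and C8 join, and the new sigma bond C8-C3 forms; no sigma bond breaks. In the same step, C1-C3, C2-C7 and C8-C6 each drop to a single bond, while C7-C1 and C6-C2 each rise to a double bond. The varied group stands on C7, an atom that forms no new sigma bond. C7 is bonded to C1, which carries the forming end C3; on the other side, the path from C7 to the forming end C8 runs through C2 and C6. Each product is a six-membered carbocycle with two conjugated double bonds. In that ring, C3 and C8 are methylene carbons, and the varied group remains on C7, a carbon of the diene unit.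

Both members' barriers are counted from the reactant at its lowest located minimum; no lower barrier is named where the two lie within 1.0 kcal/mol; every barrier below is an electronic energy at B3LYP-D3(BJ)/def2-SVP; the energies in both media rest on the geometries optimised in the gas phase.

For the 4-acetylphenyl member the barrier in the gas phase is 26.6 kcal/mol, for the carbamoyl member it is 25.8 kcal/mol, a gap of 0.8 kcal/mol: too close to call.

In a conductor-like polarizable continuum model of acetonitrile the calculation gives 26.5 kcal/mol for the 4-acetylphenyl member and 25.4 kcal/mol for the carbamoyl member; between the two lies a gap of 1.1 kcal/mol, the carbamoyl member being the lower.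

The 4-acetylphenyl member's barrier moves by -0.1 kcal/mol from the gas phase to the conductor-like model of acetonitrile, the carbamoyl member's by -0.4 kcal/mol; the carbamoyl member's barrier less the 4-acetylphenyl member's makes a gap of -0.8 kcal/mol before the change and of -1.1 kcal/mol after, a move of 0.3 kcal/mol.

Taking the counted pairs of the class together, 146 pairs of 97 reactions, a single barrier moves by a median of 0.2 kcal/mol, the gap of a pair by a median of 0.2 kcal/mol, signs left aside; eight of ten gaps stay within 0.5 kcal/mol; of the 92 pairs whose gap is called in the gas phase, the order in the conductor-like model of acetonitrile is the same in 81, the reverse in none and too close to call in 11; this pair is one of those counted.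

For a further pair of this class, take the gap in the gas phase as the estimate of the gap in the conductor-like model of acetonitrile, usually to within 0.5 kcal/mol; a barrier by itself moves by 0.2 kcal/mol in the median, no further than a gap (0.2 kcal/mol); the 0.5 kcal/mol comes from the spread of the gaps' moves and says nothing of the error of the continuum model.

This pair's own move of the gap, 0.3 kcal/mol, lies within the 0.5 kcal/mol that covers eight cases of ten; in the gas phase the two are too close to call; in the conductor-like model of acetonitrile the carbamoyl member has the lower barrier.

How often such an estimate holds was counted on some computed cases of the class; for further cases it may hold less often.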